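`FC(F)(F)c1ccc([C:8]([CH:5]=[CH2:2])=[N+:6]=[N-:1])cc1`

At the reactant end of the path stands a molecule with one ring, a benzene ring. The trifluoromethyl group sits at one position of that ring and C8 at the opposite position. C8 carries two further groups. One is a vinyl group, with C5 bonded to C8 and C2 as the methylene end. The other is a diazo unit, with N6 bonded to C8 and N1 at the terminus. N6 bears a formal positive charge and N1 a formal negative charge. The atoms C2, C5, C8, N6 and N1 thus make up an open chain of five atoms, and its two ends, C2 and N1, share no bond.

The reaction as drawn is `FC(F)(F)c1ccc([C:8]([CH:5]=[CH2:2])=[N+:6]=[N-:1])cc1>>FC(F)(F)c1ccc([C:8]2=[CH:5][CH2:2][N:1]=[N:6]2)cc1`. As drawn, from left to right, this step is a 1,5-electrocyclisation of a vinyldiazo compound to a 3H-pyrazole.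

In the drawn product, the same five atoms make up a five-membered ring, C8 still carries the aryl group, and the formal charges are gone. The aryl ring and its trifluoromethyl group stand unchanged on both sides, and every hydrogen stays on its carbon. Reading across the arrow, C2-N1 forms and closes the ring. C2-C5 drops to a single bond, which leaves C2 as a methylene group between C5 and N1. C5-C8 rises to a double bond, and C8-N6 drops to a single bond.

Several things remain open. How high is the barrier to this ring closure? Where on the path does the transition state lie? How far has the new bond come at that point? Is there an intermediate on the way? And how does the energy of the ring compare with that of the open chain?

The level is B3LYP-D3(BJ)/def2-SVP in the gas phase and the energies are given in electronic energy, unless something else is named; a barrier is counted from the minimum at the reactant end of the path. Bond orders are Wiberg bond orders in the IAO basis.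

The feature to watch along the path is the gap between the two chain ends. The saddle point is the place to locate: the transition state comes at 42% of the stretch of the path in which the bonds change. At the top of the climb, the gap between C2 and N1 is the thing to inspect. 42% into the stretch of the path in which the bonds change, the electronic energy at B3LYP-D3(BJ)/def2-SVP in the gas phase stands at 24.0 kcal/mol above the minimum at the reactant end of the path; C2-N1 is 2.19 Å long (bond order 0.44).

Ring closure here faces a barrier of 24.0 kcal/mol in electronic energy above the minimum at the reactant end of the path at B3LYP-D3(BJ)/def2-SVP in the gas phase, and beside it stands a barrier of 24.8 kcal/mol in electronic energy above the minimum at the reactant end of the path at ωB97M-V/def2-TZVP//B3LYP-D3(BJ)/def2-SVP in the gas phase.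

How far have the bond changes come at the saddle point? Judged by how far the bond changes have come, the transition state is early. Does anything interrupt the path? The path has a single stage.

The new bond remains the one to trace beyond the saddle point. C2-N1 reaches half of its change at 49% of the stretch of the path in which the bonds change. The next place to look is the same gap further along the descent, with the five-membered ring closing. 76% into the stretch of the path in which the bonds change, the electronic energy at B3LYP-D3(BJ)/def2-SVP in the gas phase stands at 10.9 kcal/mol above the minimum at the reactant end of the path; C2-N1 is 1.84 Å long (bond order 0.82). The point at 76% of that stretch is not the path's end: its energy stands 19.0 kcal/mol above the minimum at the product end of the path. The calculation gives a reaction energy of -8.1 kcal/mol in electronic energy between the minima at the two ends of the path at B3LYP-D3(BJ)/def2-SVP in the gas phase.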